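Start with the groups that sit on the reacting atoms, and read them straight off the drawing: `CC[C@@H:9](CC#N)[C:4](=O)[CH:2]=[N+:8]=[N-:3]>>CC[C@@H:9](CC#N)[CH:2]=[C:4]=O.[N:8]#[N:3]`.

The step drawn here, read from left to right, is a Wolff rearrangement.

What sits where in the reactant? C9 is a saturated carbon with four different partners: a hydrogen, an ethyl group, a cyanomethyl group and the carbonyl carbon C4, and you can see at once that C9 is a stereocentre. C4 bears the carbonyl oxygen and has two carbon neighbours, C9 and C2. C2 bears one hydrogen and the diazo group. In that group, the inner nitrogen N8 carries the formal positive charge and the terminal nitrogen N3 carries the formal negative charge. So the reactant is a diazo ketone, one molecule on the left of the arrow and two on the right. The ethyl and cyanomethyl groups carry no labels, and no bond inside them changes.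

Which bonds do change? Read the two sides against each other and you find five. One bond forms and two break. C9-C4 breaks and C9-C2 forms, so C9, with its hydrogen and its two groups, has exchanged C4 for the neighbouring carbon C2. C2-N8 breaks, and N8 and N3 leave as a molecule of dinitrogen. The other two bonds change their order. C4-C2 rises to a double bond. N8-N3, drawn double on the left, is drawn triple on the right.

And what is new in the organic product? It is a ketene: C4 is now double-bonded to both C2 and the oxygen, and C2 bears C9 and its hydrogen. Every atom of both products is drawn with zero formal charge.

In this class one molecule passes through the saddle point; level, geometries and harmonic frequencies: B3LYP-D3(BJ)/def2-SVP; an ideal gas, 298.15 K, 1 atm; barriers count from the reactant at its lowest located minimum.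

From electronic to Gibbs free energy a barrier adds three changes: zero-point energy, thermal enthalpy, and entropy times minus the temperature.

This reaction's barrier: 48.3 kcal/mol in electronic energy, 43.0 kcal/mol in free energy; the correction is -5.3 kcal/mol.

By itself the entropy term is -2.2 kcal/mol: on one molecule's way to the saddle point, translation and nearly all rotation stay as they were.

Four in five of 104 counted reactions of the class show a correction from -5.6 kcal/mol to -3.6 kcal/mol, median -4.9 kcal/mol; here it lies inside that range.

For a further reaction of the class: its electronic barrier less 4.9 kcal/mol, margin 1.3 kcal/mol: enough in at least four of five counted reactions.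

Here: 48.3 kcal/mol less 4.9 kcal/mol leaves 43.4 kcal/mol, against 43.0 kcal/mol computed: 0.4 kcal/mol apart, inside the margin. With the geometries unchanged, a better level, ωB97M-V/def2-TZVP, gives this step an electronic barrier of 38.6 kcal/mol.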